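The ring of atoms in which the bonds change draws on two molecules, and the reaction as drawn is `Clc1ccc([CH:2]=[N+:3]=[N-:4])cc1.CC(=O)[C:9]#[CH:5]>>CC(=O)[C:9]1=[CH:5][C@@H:2](c2ccc(Cl)cc2)[N:3]=[N:4]1`. As drawn, from left to right, this step is a 1,3-dipolar cycloaddition of a diazo compound to an alkyne. At the saddle point the reacting atoms form a ring of five atoms: C2, N3 and N4 from the diazo compound, C5 and C9 from the alkyne.

The diazo compound has one substituent on its carbon: C2 bears a hydrogen and a benzene ring with a chlorine atom para to the point of attachment. C2 is doubly bonded to N3, and N3 is doubly bonded to the terminal N4; as drawn, N3 carries the formal positive charge and N4 the formal negative charge. The alkyne is also a ketone. Its terminal carbon, C5, bears a hydrogen, and its internal carbon, C9, bears an acetyl group, joined to C9 through the carbonyl carbon. The chlorinated benzene ring and the acetyl group stand outside the ring of reacting atoms.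

Two bonds form. C2-C5 forms between the carbon of the diazo compound and the terminal carbon of the alkyne. N4-C9 forms between the terminal nitrogen and the internal carbon of the alkyne. C2-N3 drops to a single bond. C5-C9, a triple bond in the alkyne, is a double bond in the product. N4-N3 is drawn as a double bond on both sides of the reaction. The product is a five-membered ring with no formal charges, closed by the two new bonds; C2 is now a stereocentre with the configuration as drawn, and bears its hydrogen and its chlorinated benzene ring.

Counted from the separated molecules; in this class two molecules meet at the saddle point; all at B3LYP-D3(BJ)/def2-SVP, geometries and harmonic frequencies too, as ideal gases at 298.15 K and 1 atm each. A Gibbs free energy of activation adds to the electronic barrier the changes in zero-point energy, thermal enthalpy and, times minus the temperature, entropy. 7.7 kcal/mol in electronic energy, 20.4 kcal/mol in free energy: a correction of +12.7 kcal/mol. Two molecules become one unit at the saddle point, so free motion turns into vibration: the entropy term alone comes to +12.1 kcal/mol. 227 reactions of the class are counted: their median correction is +12.8 kcal/mol, and four of five run from +11.6 kcal/mol to +14.4 kcal/mol; here it lies inside that range. For a further reaction of the class: its electronic barrier plus 12.8 kcal/mol, margin 1.6 kcal/mol: enough in at least four of five counted reactions. This reaction's own sum, 20.5 kcal/mol, misses the computed 20.4 kcal/mol by 0.1 kcal/mol: inside the margin.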